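Where do I start with this step, and what can I carry over to a further step of the same class?

Start from the drawing: `CCC/C(C)=[C:6]1/[CH2:9][C:1](=O)[O:4]1>>CCCC(C)=[C:6]=[CH2:9].O=[C:1]=[O:4]`. The step drawn here, read from left to right, is a loss of carbon dioxide from a 4-alkylidene beta-lactone to an allene.

Take the groups on and next to the reacting atoms. The reactant `CCC/C(C)=[C:6]1/[CH2:9][C:1](=O)[O:4]1` is one molecule with a four-membered ring. C6 is the ring carbon that carries the exocyclic double bond, and the alkene carbon at the far end of that bond bears a methyl group and a propyl group. C9 is a methylene carbon with two hydrogens. C1 is the carbonyl carbon and bears the carbonyl oxygen. O4 is the ring oxygen of the lactone.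

Two ring bonds break: C9-C1 and O4-C6. The ring is gone on the product side, which holds two molecules. One is the allene `[CH2:9]=[C:6]=C(C)CCC`, with C6 as its central carbon and C9 as its methylene end. The other is carbon dioxide `O=[C:1]=[O:4]`, with C1 as its carbon; O4 is one of its oxygens, and the former carbonyl oxygen is the other. The pairs in the new double bonds are old neighbours: C9-C6 and C1-O4 are ring bonds in the reactant, and each rises to a double bond.

Each reaction energy is the difference between the separate, relaxed molecules of the two sides: what the product side has, less what the reactant side has; a single level serves throughout, B3LYP-D3(BJ)/def2-SVP in the gas phase, for geometries and harmonic frequencies too; in this class one molecule becomes two. This step's reaction energy is 1.9 kcal/mol in electronic energy and -1.4 kcal/mol with zero-point energy: a correction of -3.3 kcal/mol. Every vibration keeps some energy even at absolute zero, its zero-point energy; two molecules made from one have fewer vibrations together than the one had. Class aside, over 8,144 computed steps in which one molecule becomes two, none larger than 24 non-hydrogen atoms, the median correction is -3.8 kcal/mol, four in five from -5.0 kcal/mol to -2.4 kcal/mol; for a step whose class is not counted, that gives: electronic reaction energy less 3.8 kcal/mol, margin 1.4 kcal/mol. Set apart as this class, 60 counted steps show a median correction of -3.1 kcal/mol, with -3.3 kcal/mol to -2.9 kcal/mol for four in five; this step's own correction lies at the lower end of that range. For a further step of the class: take 3.1 kcal/mol off its electronic reaction energy to obtain the one with zero-point energy; margin 0.2 kcal/mol (how far that range reaches from its median); what the margin covers is the correction's spread, not the error of a reaction energy. The coarser rule, worked on this step, gives -1.9 kcal/mol where the calculation has -1.4 kcal/mol: 0.5 kcal/mol apart, inside the coarser rule's margin of 1.4 kcal/mol. The class's rule on this step: 1.9 kcal/mol less 3.1 kcal/mol gives -1.2 kcal/mol, 0.2 kcal/mol from the computed -1.4 kcal/mol, inside the class's margin of 0.2 kcal/mol; the nearer estimate is the class's.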